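Start with the ring in which the bonds change, and read it off this reaction: `CC[N+:4](=[CH2:8])[O-:6].N#CC[CH:3]=[CH2:2]>>CC[N:4]1[CH2:8][CH2:2][C@H:3](CC#N)[O:6]1`. Which atoms make up that ring? There are five of them: C8, N4 and O6 from the nitrone, C2 and C3 from the alkene. At the saddle point these five reacting atoms form a ring, and this transition state is the exo one.

What does each partner bring? The nitrone `[CH2:8]=[N+:4]([O-:6])CC` carries an ethyl group on N4. You see N4 drawn with a formal plus charge, a double bond to the methylene carbon C8 and a single bond to O6, and O6 bears a formal minus charge. The alkene `[CH2:2]=[CH:3]CC#N` has its double bond between the methylene carbon C2 and C3, and C3 carries the cyanomethyl group.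

Now compare the two sides of the arrow. Which new bonds does the product need? C8 is bonded to C2 on the right, so C8-C2 forms. O6 is bonded to C3 on the right, so O6-C3 forms. Two bonds form, and what happens to the two double bonds? C8-N4 drops to a single bond, and C2-C3 drops to a single bond. N4-O6 is drawn single on both sides of the arrow.

Where do the formal charges go? On the right, N4 and O6 carry none. The product `CC[N:4]1[CH2:8][CH2:2][C@H:3](CC#N)[O:6]1` holds a ring of N4, C8, C2, C3 and O6, with the ethyl group on N4 and the cyanomethyl group on C3. Notice the orientation: the two methylene carbons are joined to each other, and O6 is bonded to the carbon with the side chain. C8 and C2 are methylene carbons on both sides of the arrow, and C3 keeps its one hydrogen. The cyano group and the ethyl group come through unchanged as drawn.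

So how high is this step?

Energies are electronic, at B3LYP-D3(BJ)/def2-SVP; the barrier is counted from the complex of the two partners; each number in a solvent rests on single points at the gas-phase geometries and is set against the gas phase; 0.5 kcal/mol or less counts as about the same. For this step, the calculation finds a barrier of 12.2 kcal/mol in the gas phase. In acetonitrile the conductor-like model raises the barrier by 1.5 kcal/mol and SMD raises it by 1.0 kcal/mol. In toluene the conductor-like model raises the barrier by 0.9 kcal/mol and SMD raises it by 0.5 kcal/mol: the second counts as about the same as in the gas phase. Of the two solvents in the conductor-like model, acetonitrile gives the higher barrier, by 0.6 kcal/mol. The charges are IAO charges. The labelled atoms are C8, N4 and O6 of the nitrone and C2 and C3 of the alkene: at them C8-C2 forms, O6-C3 forms, C8-N4 drops to a single bond and C2-C3 drops to a single bond. At the transition state the labelled atoms bear 0.25 e less charge, signs aside, than at the reactant end of the path. Take 100 steps computed alike whose labelled atoms bear over 0.10 e less charge, signs aside, at the transition state: acetonitrile in the conductor-like model lowers the barrier in 31 of them, leaves it about the same in 36 and raises it in 33; this step is among the 33 with the higher barrier; in SMD acetonitrile raises this step's barrier.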